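Start with the groups on the reacting atoms in `CC(=O)/[CH:6]=[N+:5](/C)[O-:1].C[C:8](C)=[CH:3]C(F)F>>CC(=O)[C@H:6]1[N:5](C)[O:1][C:8](C)(C)[C@H:3]1C(F)F`. C6 carries an acetyl group and is double-bonded to N5, and N5 bears a methyl group and the formally negative O1. On the other partner, C8 carries two methyl groups and C3 carries a difluoromethyl group.

As drawn, from left to right, this step is a 1,3-dipolar cycloaddition of a nitrone to an alkene.

Which bonds change? Two bonds form, C6-C3 and O1-C8, and the product ring holds five atoms: O1, N5, C6, C3 and C8. C6-N5 drops to a single bond, and so does C3-C8. This transition state is exo and s-cis. Here s-cis means that the oxygen of the acetyl group stands on the same side of its bond to C6 as the double bond C6-N5.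

What might the structures alone say about the climb? The forecaster reasoned that the acetyl group on C6 would make the nitrone a better partner for this alkene and lower the barrier somewhat. The forecaster judged the two methyl groups on C8 to be the main price, since O1-C8 would have to form at a carbon becoming quaternary. The barrier was expected to carry that price.

And what might the step release? The forecaster reasoned that two pi bonds becoming two sigma bonds in a five-membered ring would make the step clearly downhill. It thought that the lost conjugation of the nitrone would trim the energy released a little.

Energies are given in electronic energy at ωB97M-V/def2-TZVP//B3LYP-D3(BJ)/def2-SVP in the gas phase and a barrier is counted from the separated molecules, unless something else is named.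

How high is the barrier, then? The calculation arrives at a 16.0 kcal/mol barrier in electronic energy above the separated molecules at ωB97M-V/def2-TZVP//B3LYP-D3(BJ)/def2-SVP in the gas phase. The blind forecast of 18.0 kcal/mol for the barrier in electronic energy above the separated molecules at ωB97M-V/def2-TZVP//B3LYP-D3(BJ)/def2-SVP in the gas phase turned out 2.0 kcal/mol too high, which counts as a hit.

Where does the count begin? Two partners may start apart, or from the complex that they form. The second starting point yields a 21.4 kcal/mol barrier in electronic energy above the complex of the two partners at ωB97M-V/def2-TZVP//B3LYP-D3(BJ)/def2-SVP in the gas phase. As for the gap between the two starting points, counted from the complex of the two partners the barrier in electronic energy at B3LYP-D3(BJ)/def2-SVP in the gas phase is 8.7 kcal/mol higher than counted from the separated molecules. One caution: in a basis of this size each partner borrows the other's basis functions once the two are close, which lowers the complex and the transition state by a few kcal/mol against the separated molecules (basis-set superposition).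

What happens to the barrier when only the method of the energy changes? Keeping the structures of the saddle point and of the minima on both sides as B3LYP-D3(BJ)/def2-SVP gave them, the barrier in electronic energy above the separated molecules in the gas phase is 9.6 kcal/mol at B3LYP-D3(BJ)/def2-SVP, 10.3 kcal/mol at B3LYP-D3(BJ)/6-31G(d), 17.7 kcal/mol at B3LYP-D3(BJ)/def2-TZVP, 12.1 kcal/mol at ωB97X-D/def2-SVP and 16.0 kcal/mol at ωB97M-V/def2-TZVP. Shift by shift, in electronic energy in the gas phase, the change from B3LYP-D3(BJ)/def2-SVP to B3LYP-D3(BJ)/6-31G(d)//B3LYP-D3(BJ)/def2-SVP moves the barrier, counted from the separated molecules, by 0.7 kcal/mol: the two values count as about the same. Next, in electronic energy in the gas phase, the change from B3LYP-D3(BJ)/def2-SVP to B3LYP-D3(BJ)/def2-TZVP//B3LYP-D3(BJ)/def2-SVP raises the barrier, counted from the separated molecules, by 8.1 kcal/mol. A third change concerns the functional: in electronic energy in the gas phase, the change from B3LYP-D3(BJ)/def2-SVP to ωB97X-D/def2-SVP//B3LYP-D3(BJ)/def2-SVP raises the barrier, counted from the separated molecules, by 2.5 kcal/mol.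

What does a surrounding continuum do to the barrier? Going from the gas phase to a conductor-like polarizable continuum model of acetonitrile at B3LYP-D3(BJ)/def2-SVP, in electronic energy, raises the barrier, counted from the separated molecules, by 2.8 kcal/mol; likewise, going from the gas phase to the SMD (solvation model based on density) continuum model of acetonitrile at B3LYP-D3(BJ)/def2-SVP, in electronic energy, raises the barrier, counted from the separated molecules, by 3.3 kcal/mol. For the second solvent, going from the gas phase to a conductor-like polarizable continuum model of toluene at B3LYP-D3(BJ)/def2-SVP, in electronic energy, raises the barrier, counted from the separated molecules, by 1.7 kcal/mol. The remaining model adds one case: going from the gas phase to the SMD (solvation model based on density) continuum model of toluene at B3LYP-D3(BJ)/def2-SVP, in electronic energy, raises the barrier, counted from the separated molecules, by 3.0 kcal/mol.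

Where does the step lead? The calculation reports a reaction energy of -29.2 kcal/mol in electronic energy between the minima at the two ends of the path at ωB97M-V/def2-TZVP//B3LYP-D3(BJ)/def2-SVP in the gas phase. The same path shows a reaction energy of -21.6 kcal/mol in electronic energy between the minima at the two ends of the path at B3LYP-D3(BJ)/def2-SVP in the gas phase. The step also has a reaction energy of -34.6 kcal/mol in electronic energy between the separate, relaxed molecules of the two sides at ωB97M-V/def2-TZVP//B3LYP-D3(BJ)/def2-SVP in the gas phase. The blind forecast of -27.0 kcal/mol for the reaction energy in electronic energy between the separate, relaxed molecules of the two sides at ωB97M-V/def2-TZVP//B3LYP-D3(BJ)/def2-SVP in the gas phase turned out 7.6 kcal/mol too high.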